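`C1C[N+:8]([O-:2])=[CH:4]C1.FC(F)(F)[N:7]=[CH2:5]`

What has to be made and what has to be broken? Two bonds form, C4-C5 and O2-N7, and no pair of atoms comes apart, in this reaction: `C1C[N+:8]([O-:2])=[CH:4]C1.FC(F)(F)[N:7]=[CH2:5]>>FC(F)(F)[N:7]1[O:2][N:8]2CCC[C@H:4]2[CH2:5]1`. The step drawn here, read from left to right, is a 1,3-dipolar cycloaddition of a nitrone to an imine. This way round is one of two ways in which these two partners could add; calculation alone does not settle which way such partners take in an experiment.

What does each partner bring? The nitrone `[O-:2][N+:8]1=[CH:4]CCC1` is a five-membered ring of N8, C4 and three methylene carbons. N8 carries the formal positive charge and bears O2, which carries the formal negative charge, and C4 bears one hydrogen. The imine `[CH2:5]=[N:7]C(F)(F)F` has C5 as its methylene end, and N7 bears the trifluoromethyl group. And the double bonds? C4-N8 drops to a single bond, and C5-N7 drops to a single bond. What is new in the product `FC(F)(F)[N:7]1[CH2:5][C@@H:4]2CCC[N:8]2[O:2]1`? You find a second five-membered ring, made of N7, O2, N8, C4 and C5 and fused to the old ring along C4-N8. O2 now links N8 to N7, C4 bears C5, and both formal charges are gone. The transition state of this path has the exo shape.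

Both barriers are electronic energies in the gas phase, counted from the separated molecules, on geometries from B3LYP-D3(BJ)/def2-SVP. From B3LYP-D3(BJ)/def2-SVP to ωB97M-V/def2-TZVP this step's barrier goes from 7.9 kcal/mol to 14.7 kcal/mol: by +6.8 kcal/mol. Computed alike, 65 steps of its class show a median move of +3.3 kcal/mol; eight of ten are found in the span from +2.1 kcal/mol to +4.5 kcal/mol: this step lies over the upper end of that span. For a next step computed alike expect the barrier at ωB97M-V/def2-TZVP within 1.2 kcal/mol of its barrier at B3LYP-D3(BJ)/def2-SVP plus the class's median: eight of ten or more of the steps counted came within the allowance. If nothing is added, this step's barrier at B3LYP-D3(BJ)/def2-SVP is 6.8 kcal/mol off the one at ωB97M-V/def2-TZVP; counting the median in, the sum is 11.2 kcal/mol, the distance 3.5 kcal/mol: outside the allowance. This step is not among the 65 steps counted.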